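Which groups sit on the reacting atoms? The reaction as drawn is `[CH2:3]=[S+:5][O-:9].C/[CH:1]=[CH:8]\c1cc(F)cc(F)c1>>C[C@H:1]1[CH2:3][S:5][O:9][C@H:8]1c1cc(F)cc(F)c1`. On the alkene, C1 bears a methyl group and one hydrogen, while C8 bears one hydrogen and a phenyl ring with a fluorine atom at each of its two meta positions. The methyl group and the ring stand cis across the C1-C8 double bond. In the other molecule, C3 is a methylene end joined by a double bond to S5, and S5 is also bonded to O9. S5 carries the formal positive charge and O9 the formal negative charge.

As drawn, from left to right, this step is a 1,3-dipolar cycloaddition of a sulfine (a thiocarbonyl oxide) to an alkene.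

What stands on the right side? It holds one molecule, `C[C@H:1]1[CH2:3][S:5][O:9][C@H:8]1c1cc(F)cc(F)c1`, which has a saturated ring of five atoms with sulfur and oxygen bonded to each other. It carries no formal charges, and C1 and C8 are both drawn with a defined configuration.

Which bonds are new, and which are gone? Two bonds form, C3-C1 and O9-C8. The double bonds are gone: C3-S5 drops to a single bond, and C1-C8 drops to a single bond.

All energies are electronic energies in the gas phase; both levels are run on one set of geometries, from B3LYP-D3(BJ)/def2-SVP; by reaction energy is meant the difference between the separate, relaxed molecules of the two sides. This step's reaction energy is -44.7 kcal/mol at B3LYP-D3(BJ)/def2-SVP and -26.9 kcal/mol at B3LYP-D3(BJ)/def2-TZVP: a shift of +17.8 kcal/mol. In this class, with 512 steps counted, shifts run from +17.3 kcal/mol to +19.8 kcal/mol in eight cases of ten, with a median of +18.3 kcal/mol; this step is among those counted and lies inside that span. On a further step of the class, add 18.3 kcal/mol to the value at B3LYP-D3(BJ)/def2-SVP, and the result estimates its reaction energy at B3LYP-D3(BJ)/def2-TZVP, give or take 1.5 kcal/mol (how far the span above reaches from its median); the margin tells how well the one level can stand in for the other in this class, not how accurate either is. Applied to this step, the rule turns -44.7 kcal/mol into -26.4 kcal/mol (plus 18.3 kcal/mol); the value computed at B3LYP-D3(BJ)/def2-TZVP is -26.9 kcal/mol; the difference, 0.5 kcal/mol, is inside the margin.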